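Let us draw the step on the board and read off what we have: `N#CC[N:9]=[N+:5]=[N-:8].CCOC[C:4]#[CH:1]>>CCOC[c:4]1[n:8][n:5][n:9](CC#N)[cH:1]1`. On the left stands the azide. Its three nitrogens run as a chain, N9, N5, N8; N5 carries the formal positive charge and N8 the formal negative one. N9 is the nitrogen that bears the substituent, a methylene group joined to a cyano group. The alkyne is the other partner. C1 is its terminal carbon and carries a hydrogen. C4 is the inner carbon, and on it sits a methylene group joined to the oxygen of an ethoxy group.

As drawn, from left to right, this step is a 1,3-dipolar cycloaddition of an azide to an alkyne.

Two new bonds have to be written in: N9-C1 forms and N8-C4 forms. The right-hand side shows where that puts the substituents. The nitrogen with the cyano-bearing methylene group sits next to C1, which still carries its hydrogen, and C4, with the ethoxy-bearing side chain, sits next to N8. The ring of the drawn product has five members. All three nitrogens of the chain stand in it, along with C1 and C4. On the left, C1-C4 is drawn as a triple bond and N5-N8 as a double bond.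

Now we fix our terms for the path. Here the level is B3LYP-D3(BJ)/def2-SVP in the gas phase, energies are told in electronic energy and a barrier is measured from the complex of the two partners, save where something else is named. Charges are IAO charges and bond orders are Wiberg bond orders in the IAO basis.

Our eyes go to N9 and C1, and to N8 and C4. 2% into the stretch of the path in which the bonds change, the electronic energy at B3LYP-D3(BJ)/def2-SVP in the gas phase stands at 13.6 kcal/mol above the complex of the two partners; N9-C1 is 2.49 Å long (bond order 0.07), N8-C4 is 2.53 Å long (0.07).

Where does the transition state that forms N9-C1 and N8-C4 lie? The transition state lies at 30% of the stretch of the path in which the bonds change.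

How high is that transition state? The calculation gives a barrier of 19.1 kcal/mol at B3LYP-D3(BJ)/def2-SVP in the gas phase, in electronic energy, above the complex of the two partners. Beside it stands a barrier of 22.8 kcal/mol at ωB97M-V/def2-TZVP//B3LYP-D3(BJ)/def2-SVP in the gas phase, in electronic energy, above the complex of the two partners.

How far have N9-C1 and N8-C4 come in bond order at the transition state? At the transition state the two forming bonds stand, on average, at 21% of their change in bond order; under 40% counts as early and over 60% as late, so it is early; the per cent of the stretch measures something else, the place on the way.

We look once again at N9 and C1, and at N8 and C4. 49% into the stretch of the path in which the bonds change, the electronic energy at B3LYP-D3(BJ)/def2-SVP in the gas phase stands at 13.1 kcal/mol above the complex of the two partners; N9-C1 is 2.01 Å long (bond order 0.53), N8-C4 is 1.93 Å long (0.59). The point at 49% of that stretch is not the path's end: its energy stands 81.8 kcal/mol above the minimum at the product end of the path. The calculation finds a -68.7 kcal/mol reaction energy at B3LYP-D3(BJ)/def2-SVP in the gas phase, in electronic energy, between the minima at the two ends of the path.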